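`N#CC[N:7]=[N+:9]=[N-:3].CCCC[C:5]#[CH:8]`

The azide nitrogen N7 carries a cyanomethyl group, the alkyne carbon C5 carries a butyl chain, and C8 is the terminal alkyne carbon with its hydrogen: `N#CC[N:7]=[N+:9]=[N-:3].CCCC[C:5]#[CH:8]>>CCCC[c:5]1[n:7](CC#N)[n:9][n:3][cH:8]1`. The step drawn here, read from left to right, is a 1,3-dipolar cycloaddition of an azide to an alkyne. Two bonds form, N7-C5 and N3-C8. The product has a five-membered ring of three nitrogens and two carbons, and the butyl chain and the cyanomethyl group stand on neighbouring ring atoms.

From these structures the forecaster expected a slow thermal step. The forecaster reasoned that the azide and the alkyne would both have to bend on approach. It reasoned that this bending would cost energy that partial bond formation could repay only in part. The cyanomethyl group was expected to lower the energy of the azide's empty orbital. The butyl group was expected to act as a mild donor, and the alkyne should remain unactivated. The forecaster expected the nearness of the butyl chain and the cyanomethyl arm to add to the barrier. The forecaster reasoned that trading the triple bond and the azide for a stabilised ring should release energy, and it expected the neighbouring substituents in the product to temper that gain.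

How high, then, is the saddle point? Unless something else is named, an energy here is an electronic energy at ωB97M-V/def2-TZVP on geometries from B3LYP-D3(BJ)/def2-SVP in the gas phase and a barrier is counted from the separated molecules. The calculation gives a barrier of 18.6 kcal/mol in electronic energy above the separated molecules at ωB97M-V/def2-TZVP//B3LYP-D3(BJ)/def2-SVP in the gas phase. The blind forecast of 27.0 kcal/mol for the barrier in electronic energy above the separated molecules at ωB97M-V/def2-TZVP//B3LYP-D3(BJ)/def2-SVP in the gas phase came out 8.4 kcal/mol too high.

This is one way of quoting the barrier, and the same saddle point supports several others. Zero-point energy comes next, with a barrier of 19.3 kcal/mol in electronic energy with zero-point energy above the separated molecules at ωB97M-V/def2-TZVP//B3LYP-D3(BJ)/def2-SVP in the gas phase. Enthalpy brings a barrier of 19.0 kcal/mol in enthalpy above the separated molecules at ωB97M-V/def2-TZVP//B3LYP-D3(BJ)/def2-SVP in the gas phase. Harmonic free energy gives a barrier of 31.4 kcal/mol in free energy (harmonic, 1 atm) above the separated molecules at ωB97M-V/def2-TZVP//B3LYP-D3(BJ)/def2-SVP in the gas phase. Changing the standard state brings a barrier of 29.5 kcal/mol in free energy (harmonic, 1 M) above the separated molecules at ωB97M-V/def2-TZVP//B3LYP-D3(BJ)/def2-SVP in the gas phase. The treatment of low modes after Grimme places each vibration's entropy between that of a harmonic oscillator and that of a free rotor, the closer to the rotor the softer the vibration, while zero-point energy and enthalpy stay harmonic. With this treatment the calculation arrives at a barrier of 32.5 kcal/mol in free energy (low modes after Grimme, 1 atm) above the separated molecules at ωB97M-V/def2-TZVP//B3LYP-D3(BJ)/def2-SVP in the gas phase. The other standard state then brings a barrier of 30.6 kcal/mol in free energy (low modes after Grimme, 1 M) above the separated molecules at ωB97M-V/def2-TZVP//B3LYP-D3(BJ)/def2-SVP in the gas phase.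

The level of theory is a separate choice, and the geometries can stay as they are while it changes. Side by side, on the geometries optimised at B3LYP-D3(BJ)/def2-SVP, the saddle point's and those of the minima on both sides, the barrier in electronic energy above the separated molecules in the gas phase comes to 12.0 kcal/mol at B3LYP-D3(BJ)/def2-SVP, 19.0 kcal/mol at M06-2X/6-311+G(d,p), 12.1 kcal/mol at PBE0-D3(BJ)/def2-SVP and 18.6 kcal/mol at ωB97M-V/def2-TZVP. With B3LYP-D3(BJ)/def2-SVP as the reference, M06-2X/6-311+G(d,p)//B3LYP-D3(BJ)/def2-SVP gives a barrier, counted from the separated molecules, that is 7.0 kcal/mol higher, in electronic energy in the gas phase. In the same comparison, with B3LYP-D3(BJ)/def2-SVP as the reference, PBE0-D3(BJ)/def2-SVP//B3LYP-D3(BJ)/def2-SVP moves the barrier, counted from the separated molecules, by no more than 0.1 kcal/mol, in electronic energy in the gas phase: the two values count as about the same.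

Continuum treatments of two solvents come last. The barrier, counted from the separated molecules, rises by 1.9 kcal/mol on the way from the gas phase into a conductor-like polarizable continuum model of acetonitrile, at B3LYP-D3(BJ)/def2-SVP, in electronic energy. In the second model of that solvent, the barrier, counted from the separated molecules, moves by 1.0 kcal/mol on the way from the gas phase into the SMD (solvation model based on density) continuum model of acetonitrile, at B3LYP-D3(BJ)/def2-SVP, in electronic energy: the two values count as about the same. Turning to the other solvent, the barrier, counted from the separated molecules, rises by 1.2 kcal/mol on the way from the gas phase into a conductor-like polarizable continuum model of toluene, at B3LYP-D3(BJ)/def2-SVP, in electronic energy. In its second model, the barrier, counted from the separated molecules, moves by 0.1 kcal/mol on the way from the gas phase into the SMD (solvation model based on density) continuum model of toluene, at B3LYP-D3(BJ)/def2-SVP, in electronic energy: the two values count as about the same.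

What remains is where the step leads. The optimisation level yields a reaction energy that comes to -69.0 kcal/mol in electronic energy between the minima at the two ends of the path at B3LYP-D3(BJ)/def2-SVP in the gas phase. The path reaches a reaction energy that comes to -70.0 kcal/mol in electronic energy between the minima at the two ends of the path at ωB97M-V/def2-TZVP//B3LYP-D3(BJ)/def2-SVP in the gas phase. The separated species show a reaction energy that comes to -74.2 kcal/mol in electronic energy between the separate, relaxed molecules of the two sides at ωB97M-V/def2-TZVP//B3LYP-D3(BJ)/def2-SVP in the gas phase. The blind forecast of -61.0 kcal/mol for the reaction energy in electronic energy between the separate, relaxed molecules of the two sides at ωB97M-V/def2-TZVP//B3LYP-D3(BJ)/def2-SVP in the gas phase came out 13.2 kcal/mol too high.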